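`Fc1c(F)c(F)c([N:1]=[N+:2]=[N-:7])c(F)c1F.C[C:8](C)=[CH:9][N+](=O)[O-]`

Notes to self, azide plus alkene. Read the groups off first. In the azide chain N1 is the nitrogen bonded to the pentafluorophenyl ring, and that ring has a fluorine at each of its five other carbons. N2 is the middle nitrogen, formally positive, and N7 is the terminal nitrogen, formally negative. In the alkene C8 holds two methyl groups and no hydrogen, while C9 holds one hydrogen and the nitro group. So the two alkene carbons have different neighbours, and the two ends of the azide chain do as well.

The whole reaction as drawn: `Fc1c(F)c(F)c([N:1]=[N+:2]=[N-:7])c(F)c1F.C[C:8](C)=[CH:9][N+](=O)[O-]>>C[C:8]1(C)[N:7]=[N:2][N:1](c2c(F)c(F)c(F)c(F)c2F)[C@H:9]1[N+](=O)[O-]`.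

As drawn, from left to right, this step is a 1,3-dipolar cycloaddition of an azide to an alkene.

Two bonds form: N1-C9 and N7-C8. That puts the nitro group next to the nitrogen carrying the pentafluorophenyl ring, and the two methyl groups next to the terminal nitrogen of the azide. The product is drawn with a five-membered ring of three nitrogens and two carbons. C9-C8 drops to a single bond, and N1-N2 drops to a single bond.

Conventions for these notes come next. Here energies are given in electronic energy at B3LYP-D3(BJ)/def2-SVP in the gas phase and a barrier is counted from the complex of the two partners, unless something else is named. Also, the charges are IAO charges and the bond orders are of Wiberg's kind, in the IAO basis.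

Now the path, starting from the reactant end. The two atom pairs to watch are N1 with C9 and N7 with C8, the pairs that the new bonds join. At 2% of the stretch of the path in which the bonds change, the electronic energy at B3LYP-D3(BJ)/def2-SVP in the gas phase is 12.9 kcal/mol above the complex of the two partners, with N1-C9 at 2.54 Å (bond order 0.05), N7-C8 at 2.49 Å (0.06).

Where on the path does the transition state lie? The transition state is reached at 44% of the stretch of the path in which the bonds change.

How high is it? The calculation gives a barrier that comes to 24.4 kcal/mol in electronic energy above the complex of the two partners at B3LYP-D3(BJ)/def2-SVP in the gas phase. Beside it stands a barrier that comes to 26.3 kcal/mol in electronic energy above the complex of the two partners at ωB97M-V/def2-TZVP//B3LYP-D3(BJ)/def2-SVP in the gas phase.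

How far have the forming bonds come at the transition state? At the transition state the two forming bonds stand, on average, at 39% of their change in bond order; under 40% counts as early and over 60% as late, so it is early; the per cent of the stretch measures something else, the place on the way. The path runs in one stage.

Past the transition state, the same pairs again: N1 with C9, N7 with C8. At 99% of the stretch of the path in which the bonds change, the electronic energy at B3LYP-D3(BJ)/def2-SVP in the gas phase is 3.2 kcal/mol below the complex of the two partners, with N1-C9 at 1.52 Å (bond order 0.93), N7-C8 at 1.51 Å (0.94).

The path goes on beyond the point at 99% of that stretch: the energy there is still 13.3 kcal/mol above the minimum at the product end of the path. The step comes with a -16.5 kcal/mol reaction energy in electronic energy between the minima at the two ends of the path at B3LYP-D3(BJ)/def2-SVP in the gas phase. On the same geometries the more reliable ωB97M-V/def2-TZVP gives this step a reaction energy of -25.8 kcal/mol.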